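`[CuH:1]<-1(<-[C]2N(C=CN2c2c(cccc2C)C)c2c(cccc2C)C)<-[CH2:2]=[CH:4]1CO/N=C/[C@@H]1[C@@H]2CN(CC2)C1`

Both sides of this step keep the same oxime ether with its azanorbornane cage at the end of the chain on C4, and both keep the ring ligand held on Cu1 through its carbene carbon. With those parts set aside, your question, what does this copper hydride do to its alkene, comes down to a few atoms around the metal. Here is the step: `[CuH:1]<-1(<-[C]2N(C=CN2c2c(cccc2C)C)c2c(cccc2C)C)<-[CH2:2]=[CH:4]1CO/N=C/[C@@H]1[C@@H]2CN(CC2)C1>>[Cu:1](<-[C]1N(c2c(cccc2C)C)C=CN1c1c(C)cccc1C)[CH2:2][CH2:4]CO/N=C/[C@H]1CN2C[C@@H]1CC2`. The drawing shows an insertion of an alkene into a copper-hydrogen bond that leaves copper on the end carbon. Now read the start of the drawing. Cu1 holds the hydrogen H1 directly, and it holds the alkene side-on through C2 and C4, where C2 is the end carbon and C4 carries the chain with the oxime ether. The ligands of Cu1 at the start include a dixylyl imidazolylidene carbene. The ring of that carbene has a nitrogen on each side of the carbene carbon, and each nitrogen bears an aryl group. By the drawing, C4-H1 forms while Cu1-H1 and Cu1-C4 break. Cu1-C2 is the contact that survives, and the chain on C4 rides along unchanged.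

The drawing leaves questions open. Can the alkene add the other way round? The direction of addition was set by the drawing and not found by the calculation, and the direction with Cu1 on C4 is not told here. Is the alkene the only group the hydride can reach? Whether the hydride would take another group of the molecule first was not examined.

Now for the shape at each point. The structures and energies stem from OrbMol v2 (a neural network potential); the potential was trained to reproduce ωB97M-V/def2-TZVPD, and a small network, taught at that level on copper hydride insertions that leave copper on the inner carbon and on like steps at other metals, but on none that leave copper on the end carbon, corrected both geometries and energies. All three points were computed with paired spins, as a singlet. Begin with what the metal gives up. Cu1-H1 is 1.57 Å in the first minimum and 1.62 Å in the transition structure. Then take the new contact. At the transition state C4-H1 stands at 1.58 Å. Now the other contact marked to break. Cu1-C4 runs from 2.03 Å in the first minimum to 2.02 Å in the transition state. C4-C2 is 1.38 Å in the first minimum and 1.44 Å at the saddle. For the second minimum, the drawing above stays our guide. Bond lengths at the end are left out, as too few were checked.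

Now the energies. Gas-phase electronic energy is meant, measured from the starting form. From there the step makes a climb of 16.3 kcal/mol to the saddle point. A single starting conformer underlies the barrier. The end lies 18.1 kcal/mol below the start. Zero-point energy is not part of the electronic energies, and a hydrogen moves in this step. Keep this picture to the step on its own. The other steps of the cycle were left out.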